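The bonds to be made and broken are read from the reaction `CC(=O)[CH:3]=[N+:7]=[N-:2].FC(F)(F)[N:6]=[CH2:9]>>CC(=O)[C@H:3]1[N:7]=[N:2][N:6](C(F)(F)F)[CH2:9]1`. As drawn, from left to right, this step is a 1,3-dipolar cycloaddition of a diazo compound to an imine. C3-C9 forms between the diazo carbon and the methylene end of the imine, and N2-N6 forms between the terminal nitrogen of the diazo group and the imine nitrogen. In the diazo compound C3 carries one hydrogen and an acetyl group and is doubly bonded to N7, the central nitrogen, which bears a formal positive charge; N2, the terminal nitrogen, bears a formal negative charge. In the imine C9 carries two hydrogens, and N6 carries a trifluoromethyl group. No bond breaks: C3-N7 drops to a single bond, and C9-N6 drops to a single bond. The product is a five-membered ring of three nitrogens and two carbons, with the formal charges on N7 and N2 gone. C3 is now a stereocentre, drawn in one configuration. All barriers rest on electronic energies from B3LYP-D3(BJ)/def2-SVP; no structure was relaxed in a solvent model: each such model acts on the gas-phase geometries as they are; every barrier is taken from the separated molecules. In a conductor-like polarizable continuum model of acetonitrile this step's barrier is 11.8 kcal/mol; in the SMD (solvation model based on density) continuum model of acetonitrile it is 9.8 kcal/mol; the shift with the change of model is -2.0 kcal/mol. Among the steps counted for the class, 65 in all, the barrier shifts by a median of -0.9 kcal/mol, in eight of ten steps by -1.5 kcal/mol to -0.4 kcal/mol; this step is one of the counted; it lies below that span. Turning to a further step of this class, the class's rule gives that step's barrier in the SMD model of acetonitrile as the one in the conductor-like model of acetonitrile less 0.9 kcal/mol, plus or minus 0.6 kcal/mol, the span's greatest distance from the median; the margin takes up the spread of the shift: how near a continuum model comes to a real solvent is another matter; more than half of the median shift is margin here (0.6 kcal/mol of 0.9 kcal/mol): the direction carries to a further step, the size much less so. This step's barrier by the rule is 11.8 kcal/mol less 0.9 kcal/mol, which is 10.9 kcal/mol, beside 9.8 kcal/mol computed in the SMD model of acetonitrile, and that leaves 1.1 kcal/mol, outside the margin; with nothing taken off the gap would be 2.0 kcal/mol.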